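On the left of `c1cc([C:4]([CH:5]=[C:8]=[O:1])=[O:3])co1.[CH2:9]=[O:7]>>c1cc([C:4]2=[CH:5][C:8](=[O:1])[O:7][CH2:9][O:3]2)co1`, a furan ring sits, through its beta carbon, on the ketone carbon C4, whose oxygen O3 is a reacting atom. Next to C4 stands C5, which bears one hydrogen and is double-bonded to the ketene carbon C8; C8 carries the oxygen O1 as its second double-bond partner and has no other substituent. The second molecule, `[CH2:9]=[O:7]`, is formaldehyde: C9 bears two hydrogens and is double-bonded to O7. As drawn, from left to right, this step is a [4+2] cycloaddition of an alpha-oxoketene with a carbonyl compound to a 1,3-dioxin-4-one. The product, `[O:1]=[C:8]1[CH:5]=[C:4](c2ccoc2)[O:3][CH2:9][O:7]1`, contains a six-membered ring made up of C4, C5, C8, O7, C9 and O3. Two bonds form: O3-C9 and C8-O7. No bond is lost outright. C9-O7, O3-C4 and C5-C8 each drops to a single bond, and C4-C5 rises to a double bond. In the product, C9 is a methylene carbon between the ring oxygens O3 and O7. C8 is the carbonyl carbon of an ester group, with O1 outside the ring and O7 inside it. C4 is a ring alkene carbon that carries the furan ring and O3, and its double-bond partner C5 bears the hydrogen. All energies are electronic energies in the gas phase; one set of geometries, optimised at B3LYP-D3(BJ)/def2-SVP, serves both levels; reaction energies are differences between the separate, relaxed molecules of the two sides. For this step the calculation gives a reaction energy of -38.2 kcal/mol at M06-2X/def2-TZVP and of -35.3 kcal/mol at ωB97M-V/def2-TZVP, a shift of +2.9 kcal/mol. Among the 473 steps counted for this class, the median shift is +1.9 kcal/mol and eight of ten fall between +1.2 kcal/mol and +2.5 kcal/mol; among those counted, this step lies over that span. For a further step in this class, its reaction energy at M06-2X/def2-TZVP plus 1.9 kcal/mol stands for the one at ωB97M-V/def2-TZVP, allowing 0.7 kcal/mol, as far as that span reaches from the median; that margin is on the change of level alone. Applied to this step, the rule turns -38.2 kcal/mol into -36.3 kcal/mol (plus 1.9 kcal/mol); the calculation at ωB97M-V/def2-TZVP has -35.3 kcal/mol, 1.0 kcal/mol away, outside the margin.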